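Take the reaction as drawn, and look at what sits on and next to the atoms that react: `C1CC([C@@H:10]2[C@H:4]3[CH:6]=[CH:5][C@H:7]([CH:9]=[CH:8]3)[CH2:11]2)C1>>[cH:5]1[cH:6][cH:4][cH:8][cH:9][cH:7]1.C1CC([CH:10]=[CH2:11])C1`. As drawn, from left to right, this step is a retro-Diels-Alder loss of an alkene from a bicyclooctadiene to an arene.

What is the starting molecule? Follow the labels. C4 and C7 are the two bridgeheads of a bicyclic frame, and three bridges run between them: C6 and C5, joined by a double bond; C8 and C9, joined by a double bond; and the saturated pair C10 and C11. Which groups sit there? C10 carries a cyclobutyl group, the one substituent on the frame, and it also bears one hydrogen. Its neighbour C11 is a methylene, bonded to C7. C4 and C7 each bear one hydrogen, and so do the four alkene carbons C5, C6, C8 and C9. You can now read the surroundings of each bridgehead: C4 is bonded to C10 and to the alkene carbons C6 and C8, and C7 is bonded to C11 and to the alkene carbons C5 and C9.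

Which bonds change? Two bonds break, C4-C10 and C7-C11: these are the links of the saturated bridge to the bridgeheads. C11-C10 rises to a double bond. In the remaining ring, C4-C6, C4-C8, C5-C7 and C7-C9 gain double-bond character, and the drawn double bonds C6-C5 and C9-C8 give up double-bond character.

And what comes out? Two molecules, `c1ccccc1` and `[CH2:11]=[CH:10]C1CCC1`. The first is benzene, a new six-membered arene ring in which every carbon bears one hydrogen. The second is vinylcyclobutane, with the cyclobutyl group on C10 and a methylene end at C11.

Both barriers count from the reactant at its lowest located minimum, at B3LYP-D3(BJ)/def2-SVP, with geometries and harmonic frequencies of that level, as an ideal gas at 298.15 K and 1 atm; in this class one molecule passes through the saddle point. A Gibbs free energy of activation adds to the electronic barrier the changes in zero-point energy, thermal enthalpy and, times minus the temperature, entropy. In electronic energy 27.7 kcal/mol, in free energy 24.8 kcal/mol: this reaction's correction comes to -2.9 kcal/mol. By itself the entropy term is -0.7 kcal/mol: on one molecule's way to the saddle point, translation and nearly all rotation stay as they were. In the 113 reactions counted for this class the median correction is -3.0 kcal/mol, four in five from -3.4 kcal/mol to -2.7 kcal/mol; here it lies inside that range. What to try on a further reaction of the class: take off 3.0 kcal/mol, allow a margin of 0.4 kcal/mol; at least four cases in five stayed inside that. Here: 27.7 kcal/mol less 3.0 kcal/mol leaves 24.7 kcal/mol, against 24.8 kcal/mol computed: 0.1 kcal/mol apart, inside the margin.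

How often such an estimate holds was counted on some computed cases of the class; for further cases it may hold less often.

B3LYP-D3(BJ)/def2-SVP puts this step's electronic barrier too low: on the same geometries ωB97M-V/def2-TZVP gives 34.7 kcal/mol.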